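Start with the drawing, and look at what surrounds the reacting atoms: `COC(=O)c1ccc([CH2:8][S:3][S@@:6](C)=[O:9])cc1`. C8 is attached to a benzene ring, and that ring carries an ester group on the opposite side. C8 also holds H8 and S3. S3 is bonded to S6, and S6 carries a methyl group and O9. Now you can see the whole step: `COC(=O)c1ccc([CH2:8][S:3][S@@:6](C)=[O:9])cc1>>COC(=O)c1ccc([CH:8]=[S:3])cc1.C[S:6][OH:9]`. As drawn, from left to right, this step is a syn elimination of a thiosulfinate over five centres, giving a thiocarbonyl compound and a sulfenic acid.

Which bonds must change? Compare the two sides and you can read it off: H8-O9 forms, while H8-C8 and S3-S6 break. C8-S3 rises to a double bond, and S6-O9 drops to a single bond. At the saddle point, the reacting atoms H8, C8, S3, S6 and O9 form a ring of five atoms.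

Where do the geometries come from? The saddle point and the minima on both sides were optimised at B3LYP-D3(BJ)/def2-SVP, and every other level you meet today is a single point on those geometries. For the energies, the level is B3LYP-D3(BJ)/def2-SVP in the gas phase and the energies are given in electronic energy, unless something else is named; a barrier is counted from the reactant at its lowest located minimum. Two questions are now open. How high is the barrier? And how far does that number differ from level to level?

Begin with the level of the geometries. Here the saddle point has a barrier of 14.9 kcal/mol in electronic energy above the reactant at its lowest located minimum at B3LYP-D3(BJ)/def2-SVP in the gas phase. Beside it stands a reaction energy of 13.5 kcal/mol in electronic energy between the separate, relaxed molecules of the two sides at B3LYP-D3(BJ)/def2-SVP in the gas phase.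

What do you get from the first single point, B3LYP/6-31G(d)? The saddle point has a barrier of 17.8 kcal/mol in electronic energy above the reactant at its lowest located minimum at B3LYP/6-31G(d)//B3LYP-D3(BJ)/def2-SVP in the gas phase. The two sides are separated by a reaction energy of 7.3 kcal/mol in electronic energy between the separate, relaxed molecules of the two sides at B3LYP/6-31G(d)//B3LYP-D3(BJ)/def2-SVP in the gas phase. Set against the starting level, going from B3LYP-D3(BJ)/def2-SVP to B3LYP/6-31G(d)//B3LYP-D3(BJ)/def2-SVP, in electronic energy in the gas phase, raises the barrier, counted from the reactant at its lowest located minimum, by 2.9 kcal/mol.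

Now take a new name, ωB97X-D/def2-SVP. The calculation yields a barrier of 18.4 kcal/mol in electronic energy above the reactant at its lowest located minimum at ωB97X-D/def2-SVP//B3LYP-D3(BJ)/def2-SVP in the gas phase. For the two sides you read a reaction energy of 11.5 kcal/mol in electronic energy between the separate, relaxed molecules of the two sides at ωB97X-D/def2-SVP//B3LYP-D3(BJ)/def2-SVP in the gas phase. And the shift? Going from B3LYP-D3(BJ)/def2-SVP to ωB97X-D/def2-SVP//B3LYP-D3(BJ)/def2-SVP, in electronic energy in the gas phase, raises the barrier, counted from the reactant at its lowest located minimum, by 3.5 kcal/mol.

Keep that name and change the basis set. What stands there? You find a barrier of 25.9 kcal/mol in electronic energy above the reactant at its lowest located minimum at ωB97X-D/def2-TZVP//B3LYP-D3(BJ)/def2-SVP in the gas phase. With it comes a reaction energy of 20.2 kcal/mol in electronic energy between the separate, relaxed molecules of the two sides at ωB97X-D/def2-TZVP//B3LYP-D3(BJ)/def2-SVP in the gas phase. Again the shift: going from B3LYP-D3(BJ)/def2-SVP to ωB97X-D/def2-TZVP//B3LYP-D3(BJ)/def2-SVP, in electronic energy in the gas phase, raises the barrier, counted from the reactant at its lowest located minimum, by 11.0 kcal/mol.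

One level remains, ωB97M-V/def2-TZVP. The saddle point now has a barrier of 25.4 kcal/mol in electronic energy above the reactant at its lowest located minimum at ωB97M-V/def2-TZVP//B3LYP-D3(BJ)/def2-SVP in the gas phase. The two sides come with a reaction energy of 19.5 kcal/mol in electronic energy between the separate, relaxed molecules of the two sides at ωB97M-V/def2-TZVP//B3LYP-D3(BJ)/def2-SVP in the gas phase. Finally, the shift for this one: going from B3LYP-D3(BJ)/def2-SVP to ωB97M-V/def2-TZVP//B3LYP-D3(BJ)/def2-SVP, in electronic energy in the gas phase, raises the barrier, counted from the reactant at its lowest located minimum, by 10.5 kcal/mol.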